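`c1(sc2c(CCOC2)[c:3]1[C:10]([N:1]1[CH2:8][CH2:7][C:6]([CH2:2][CH2:5]1)([F:9])[F:4])=O)NC(=O)c1c(cccc1)C(F)(F)F`

Every bond and every group stays in place on both sides of this step: the thiophene fused to its oxygen-containing ring, the benzamide on that thiophene with its trifluoromethyl group, and the carbonyl carbon C10 joining C3 to N1. The molecule is drawn here: `c1(sc2c(CCOC2)[c:3]1[C:10]([N:1]1[CH2:8][CH2:7][C:6]([CH2:2][CH2:5]1)([F:9])[F:4])=O)NC(=O)c1c(cccc1)C(F)(F)F`. No bond forms or breaks: this is a piperidine ring passing out of its chair. The moving part is the saturated ring C8-C7-C6-C2-C5-N1, with the acyl group on N1 and both fluorines on C6, at the far corner of the ring from the nitrogen. In the chair, F9 on C6 is axial and F4 on C6 is equatorial. A chair with an axial group need not be the lower of the ring's two chairs. Attention therefore belongs on these opposite corners, N1 and C6. The origin of geometries and energies is a neural network potential named OrbMol v2.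

The forecaster began at N1, where the acyl group at C10 pulled the nitrogen towards flatness, leaving that corner of the chair already partly relaxed and promising a cheaper barrier and a cheaper boat than in a plain saturated carbocycle. At the opposite corner, the fluorines on C6 were judged small, with only mild contacts between axial F9 and the axial hydrogens of the ring, and little strain was thought to be released on leaving the chair. The wider angle at the fluorinated carbon and its shorter bonds seemed to loosen the ring a little further. The forecaster pictured the path passing through a half-chair-like region, with eclipsing along C5-C2 or C7-C8 dominant and the flattened nitrogen sitting in its planar part. The twist form was thought to give up staggering while perhaps easing the strain between the amide and the methylenes C5 and C8, which lay beside the thiophene at C3. The carbon-fluorine dipoles were expected to turn relative to the carbonyl dipole with little net effect in the gas phase. The forecaster therefore settled on a barrier somewhat below the usual carbocycle value and an end point some way above the chair.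

A chair stands at the start and a boat-like form at the end. Barriers start from the starting form, in gas-phase electronic energy. The path between them crosses a saddle point 9.5 kcal/mol above the start. The path was followed from a single initial conformer. The forecast of 9.8 kcal/mol for the barrier was 0.3 kcal/mol too high. The step ends 4.8 kcal/mol above its start. The boat-like form then faces a return barrier of 4.7 kcal/mol. On end minus start the forecaster gave 4.6 kcal/mol, which is 0.2 kcal/mol too low.

The geometry can be followed along the same path, starting at the nitrogen corner. The total of the bond angles around N1 moves from about 350° through 355° at the saddle to about 355°. The departure from flat about C10-N1 measures about 30° at the transition state. The ring as a whole gives the remaining reading. The total pucker of the ring reads 0.56 Å at the saddle point, against 0.55 Å in the chair and 0.73 Å in the boat-like form. The potential was built to copy ωB97M-V with def2-TZVPD. These results cover this single step from the drawn chair to its boat-like partner. Other ways out of this chair, and the other chair, were not computed.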